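`N[C:6](=[CH2:9])[N:2]([NH2:8])[NH2:7]`

The forecaster first mistook N8, an ordinary amino nitrogen with a lone pair, for an electron-poor end of the nitrogen chain. It reasoned that this would leave the starting material high in energy and ready to make a nitrogen-nitrogen double bond.

The structures themselves are quickly read. The reactant `[CH2:9]=[C:6](N)[N:2]([NH2:8])[NH2:7]` has N2 bonded to C6, to the amino nitrogen N7 and to N8, which carries H8. C6 is joined to the methylene carbon C9 by a double bond and also bears an amino group that stays where it is. In the product `[H]/[N:8]=[N:2]/[C:6]([CH3:9])(N)[NH2:7]` the amino group N7 has moved over to C6 and the former H8 sits on C9, now part of a methyl group. In bonds, C6-N7 forms, C9-H8 forms, N2-N7 breaks and N8-H8 breaks. N2-N8 rises to a double bond and C6-C9 drops to a single bond. The reacting atoms form a ring of six atoms at the transition state.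

On the barrier, the forecaster reasoned that four bonds changing at once should cost energy. It thought the move of the amino group from nitrogen to carbon would be geometrically awkward. The forecaster argued that the relief of the supposedly electron-poor N8 end would temper the cost, and it expected a barrier above that of a plain hydrogen shift. For the hydrogen in flight, the forecaster pictured the bond to N8 as stretched and expected the new bond to C9 to be still long. It reasoned that carbon would be the softer acceptor and that the step should release energy overall. The transition state was expected to lie midway, with the bond changes partly developed in both directions.

Now to the computed saddle point, starting with the hydrogen. The optimised structure has a C9-H8 distance of 1.95 Å at the transition state, against a C9-H8 distance of 1.10 Å at the product end of the path. On that contact, the blind forecast of 1.45 Å for C9-H8 at the transition state was 0.50 Å too short. The bond that H8 has to leave shows an N8-H8 distance of 1.07 Å, set beside an N8-H8 distance of 1.03 Å at the reactant end of the path. The blind forecast of 1.25 Å for N8-H8 at the transition state was 0.18 Å too long.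

The amino group is the other moving part. Around N7 the calculation finds a C6-N7 distance of 1.76 Å and an N2-N7 distance of 1.94 Å. The vibration that carries the molecule over the top has a single imaginary frequency of 619i cm-1.

How far has each bond come at that point? A word on definitions: charges are IAO charges and bond orders are Wiberg bond orders in the IAO basis, at B3LYP-D3(BJ)/def2-SVP. For the amino shift, N2-N7 has made 53% of its change in bond order at the transition state, and C6-N7 has made 49% of its change in bond order. For the hydrogen transfer, N8-H8 has made 16% of its change in bond order, and C9-H8 has made 12% of its change in bond order. Over the set, the four forming and breaking bonds have made 33% of their change in bond order on average. As to where the saddle point lies on the way, the blind forecast that the transition state would be central does not hold: the saddle point is early.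

The sequence beyond the saddle point can be stated as well: along the path N2-N7 changes before N8-H8, and along the path C6-N7 changes before C9-H8. For the two bonds to H8, along the path N8-H8 and C9-H8 change together. Also, the path has a single stage.

That leaves the energies, and for these what follows is electronic energy at M06-2X/def2-TZVP on geometries from B3LYP-D3(BJ)/def2-SVP in the gas phase wherever nothing else is named, with each barrier counted from the minimum at the reactant end of the path. From end to end the step has a reaction energy of -19.1 kcal/mol in electronic energy between the minima at the two ends of the path at M06-2X/def2-TZVP//B3LYP-D3(BJ)/def2-SVP in the gas phase. The climb to the six-atom ring is a barrier in electronic energy above the minimum at the reactant end of the path at M06-2X/def2-TZVP//B3LYP-D3(BJ)/def2-SVP in the gas phase that comes to 66.2 kcal/mol. Regarding this height, the blind forecast of 35.0 kcal/mol for the barrier in electronic energy above the minimum at the reactant end of the path at M06-2X/def2-TZVP//B3LYP-D3(BJ)/def2-SVP in the gas phase was 31.2 kcal/mol too low.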